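On seeing `C[C:5](=[CH2:8])[CH:9]=[O:3].CCO[CH:7]=[CH2:6]>>CCO[C@@H:7]1[O:3][CH:9]=[C:5](C)[CH2:8][CH2:6]1`, the forecaster thought of two neutral closed-shell molecules meeting with no catalyst. As drawn, from left to right, this step is a hetero-Diels-Alder reaction of a heterodiene with an alkene. Partner A is `[CH2:8]=[C:5](C)[CH:9]=[O:3]`, which bears O3, C5, C8 and C9, and partner B is `[CH2:6]=[CH:7]OCC`, which bears C6 and C7.

I read the drawing atom by atom. The product ring runs C7, O3, C9, C5, C8, C6 and back to C7, so I count six ring atoms. C8-C6 forms. O3-C7 forms. Those are the two new bonds. C9-O3 drops to a single bond, C8-C5 drops to a single bond and C6-C7 drops to a single bond. C5-C9 rises to a double bond. The ethoxy group stays on C7 and the methyl group stays on C5. I commit to that map and go on.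

Now the forecaster's line, step by step. The forecaster reasoned that the ethoxy group on C7 would make C6 the electron-rich end of partner B. It expected C6 to pair with the electrophilic C8, and it expected O3 to close onto C7. The forecaster argued that this polarisation should keep the two new bonds from forming evenly. It expected C8-C6 to be the shorter forming bond at the transition state, and it expected O3-C7 to be considerably longer. The forecaster reasoned that an exothermic step with a strong donor-acceptor pairing should have an early transition state. It reasoned that the meeting of two closed-shell molecules should carry an electronic barrier. It expected the loss of translational and rotational freedom to add an entropic cost on top. From these two parts the forecaster inferred its figure for the free-energy barrier.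

I go to the saddle point now. The calculation finds a single imaginary frequency of 468i cm-1. The transition state is endo, and its reacting atoms form a ring of six atoms. The path has a single stage.

The carbon-carbon contact is my next question. The optimised structure has C8-C6 measuring 1.95 Å at the transition state. The forecast of 2.05 Å for C8-C6 is 0.10 Å longer than the calculated value and counts as a hit. I move to the oxygen end. There I find O3-C7 measuring 2.51 Å. The forecast of 2.65 Å for O3-C7 is 0.14 Å longer than the calculated value and counts as a hit. For scale, the path ends with C8-C6 measuring 1.53 Å at the product end of the path and O3-C7 measuring 1.43 Å.

How far has each bond come? Charges are IAO charges and bond orders are Wiberg bond orders in the IAO basis, at B3LYP-D3(BJ)/def2-SVP. The saddle point carries a bond order of 0.53 for C8-C6 at the transition state and a bond order of 0.15 for O3-C7. C8-C6 has made 53% of its change in bond order. O3-C7 has made 16% of its change in bond order. On average the two forming bonds stand at 35% of their change in bond order. The three drawn double bonds of the partners carry a bond order of 1.35 for C8-C5, a bond order of 1.56 for C9-O3 and a bond order of 1.40 for C6-C7. The link between them, C5-C9, shows a bond order of 1.31 for C5-C9. On where the saddle point sits along the path, the blind forecast that the transition state would be early holds: the saddle point is early.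

I take the two forming bonds as a pair. C8-C6 is further along than O3-C7 at the transition state. Along the path C8-C6 changes before O3-C7. Of the stretching of the two forming bonds in the imaginary mode, C8-C6 makes up 92%. The calculation assigns a synchronicity of 0.48 at the transition state.

I check the partners next. The gap from the HOMO of partner A to the LUMO of partner B at B3LYP-D3(BJ)/def2-SVP, 7.9 eV, is larger than the gap from the HOMO of partner B to the LUMO of partner A at B3LYP-D3(BJ)/def2-SVP, 4.3 eV. Then the charge. Partner B has given up 0.28 e of charge at the transition state, and partner A has taken up 0.28 e of charge at the transition state.

One question remains, the height of the climb. The level is ωB97M-V/def2-TZVP//B3LYP-D3(BJ)/def2-SVP in the gas phase, the energies are given in free energy (low modes after Grimme, 1 atm) and a barrier is counted from the separated molecules, unless something else is named. The step as a whole comes out with a reaction energy of -14.0 kcal/mol in free energy (low modes after Grimme, 1 atm) between the separate, relaxed molecules of the two sides at ωB97M-V/def2-TZVP//B3LYP-D3(BJ)/def2-SVP in the gas phase. Then the barrier. Level after level on the same structures (the saddle point and the minima on both sides, from B3LYP-D3(BJ)/def2-SVP), the barrier in free energy (low modes after Grimme, 1 atm) above the separated molecules in the gas phase reads 28.2 kcal/mol at B3LYP-D3(BJ)/def2-SVP, 27.7 kcal/mol at B3LYP-D3(BJ)/6-31G(d), 29.9 kcal/mol at PBE0-D3(BJ)/def2-TZVP, 31.6 kcal/mol at ωB97X-D/def2-SVP and 35.8 kcal/mol at ωB97M-V/def2-TZVP. The blind forecast of 28.5 kcal/mol for the barrier in free energy (low modes after Grimme, 1 atm) above the separated molecules at ωB97M-V/def2-TZVP//B3LYP-D3(BJ)/def2-SVP in the gas phase lies 7.3 kcal/mol under the calculated value.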